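How high is the barrier for this step, and from where do you count it?

Let us begin with the drawing, `O=[S@@:9]1[CH2:1][C:3](Oc2ccccc2)=[CH:2][CH2:7][O:6]1>>O=[S:9]=[O:6].c1ccc(O[C:3](=[CH2:1])[CH:2]=[CH2:7])cc1`. The reactant `O=[S@@:9]1[CH2:1][C:3](Oc2ccccc2)=[CH:2][CH2:7][O:6]1` is a six-membered ring that holds a sulfur, an oxygen and four carbons. S9 carries a second oxygen outside the ring and is bonded to C1 and O6. C1 is a methylene carbon between S9 and C3, and C7 is a methylene carbon between C2 and O6. The phenoxy group stands on C3, which is double-bonded to C2. Two bonds break, C1-S9 and C7-O6. C3-C2 drops to a single bond. C1-C3 rises to a double bond, C2-C7 rises to a double bond, and O6-S9 rises to a double bond.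

As drawn, from left to right, this step is a retro-hetero-Diels-Alder loss of sulfur dioxide from a sultine to a diene.

What could you say before any calculation? The forecaster reasoned that the C1-S9 bond was long and weak. One would expect the C7-O6 bond to be labile too, because the departing sulfur fragment would gain a strong double bond. The phenoxy group on C3 was expected to stabilise the new C1-C3 double bond and to lower the barrier. The forecaster reasoned from these points to a figure for the barrier. For the reaction energy, the forecaster expected an uphill fragmentation on the electronic surface, because two sigma bonds would be traded for two pi bonds.

Now to the count: what follows is electronic energy at ωB97M-V/def2-TZVP on geometries from B3LYP-D3(BJ)/def2-SVP in the gas phase wherever nothing else is named, with each barrier counted from the reactant at its lowest located minimum. This step's numbers are for its exo transition state, which lies above the endo one. The calculation gives a barrier of 24.2 kcal/mol in electronic energy above the reactant at its lowest located minimum at ωB97M-V/def2-TZVP//B3LYP-D3(BJ)/def2-SVP in the gas phase. The blind forecast of 27.0 kcal/mol for the barrier in electronic energy above the reactant at its lowest located minimum at ωB97M-V/def2-TZVP//B3LYP-D3(BJ)/def2-SVP in the gas phase came out 2.8 kcal/mol too high.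

Does the starting point make a difference? The minimum at the reactant end of the path is a starting point of its own, and from it the count comes to a barrier of 21.5 kcal/mol in electronic energy above the minimum at the reactant end of the path at ωB97M-V/def2-TZVP//B3LYP-D3(BJ)/def2-SVP in the gas phase.

What happens when the same geometries go to other levels? On the geometries optimised at B3LYP-D3(BJ)/def2-SVP, the saddle point's and those of the minima on both sides, the barrier in electronic energy above the reactant at its lowest located minimum in the gas phase comes to 20.2 kcal/mol at B3LYP-D3(BJ)/def2-SVP, 18.9 kcal/mol at B3LYP/6-31G(d), 15.1 kcal/mol at B3LYP-D3(BJ)/def2-TZVP, 23.0 kcal/mol at ωB97X-D/def2-TZVP and 24.2 kcal/mol at ωB97M-V/def2-TZVP. Each of these can also be set against the level of the geometries. For the first comparison, going from B3LYP-D3(BJ)/def2-SVP to B3LYP/6-31G(d)//B3LYP-D3(BJ)/def2-SVP, in electronic energy in the gas phase, lowers the barrier, counted from the reactant at its lowest located minimum, by 1.3 kcal/mol. For the second, going from B3LYP-D3(BJ)/def2-SVP to B3LYP-D3(BJ)/def2-TZVP//B3LYP-D3(BJ)/def2-SVP, in electronic energy in the gas phase, lowers the barrier, counted from the reactant at its lowest located minimum, by 5.1 kcal/mol. For the third, going from B3LYP-D3(BJ)/def2-SVP to ωB97X-D/def2-TZVP//B3LYP-D3(BJ)/def2-SVP, in electronic energy in the gas phase, raises the barrier, counted from the reactant at its lowest located minimum, by 2.8 kcal/mol.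

Solvent comes last: going from the gas phase to a conductor-like polarizable continuum model of acetonitrile at B3LYP-D3(BJ)/def2-SVP, in electronic energy, moves the barrier, counted from the reactant at its lowest located minimum, by 0.5 kcal/mol, which counts as about the same, and going from the gas phase to the SMD (solvation model based on density) continuum model of acetonitrile at B3LYP-D3(BJ)/def2-SVP, in electronic energy, moves the barrier, counted from the reactant at its lowest located minimum, by 0.2 kcal/mol, which counts as about the same. With the second solvent, going from the gas phase to a conductor-like polarizable continuum model of toluene at B3LYP-D3(BJ)/def2-SVP, in electronic energy, moves the barrier, counted from the reactant at its lowest located minimum, by 0.3 kcal/mol, which counts as about the same, and going from the gas phase to the SMD (solvation model based on density) continuum model of toluene at B3LYP-D3(BJ)/def2-SVP, in electronic energy, moves the barrier, counted from the reactant at its lowest located minimum, by 0.0 kcal/mol, which counts as about the same.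

And where does the step lead? The path closes with a reaction energy in electronic energy between the minima at the two ends of the path at ωB97M-V/def2-TZVP//B3LYP-D3(BJ)/def2-SVP in the gas phase that comes to 4.4 kcal/mol. The geometries' own level gives a reaction energy in electronic energy between the minima at the two ends of the path at B3LYP-D3(BJ)/def2-SVP in the gas phase that comes to 3.1 kcal/mol. Separation brings a reaction energy in electronic energy between the separate, relaxed molecules of the two sides at ωB97M-V/def2-TZVP//B3LYP-D3(BJ)/def2-SVP in the gas phase that comes to 9.4 kcal/mol. The blind forecast of 5.0 kcal/mol for the reaction energy in electronic energy between the separate, relaxed molecules of the two sides at ωB97M-V/def2-TZVP//B3LYP-D3(BJ)/def2-SVP in the gas phase came out 4.4 kcal/mol too low.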